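A synthetic chemist looks at this pair and sees a regiochemistry problem. Two molecules, `[CH2-][N+]#CC` and `CC#COC`, can join in two ways, and both paths start from these same structures. With labels, the three-atom unit is `C[C:9]#[N+:8][CH2-:5]`: C9 carries a methyl group, N8 stands in the middle with the plus charge as drawn, and C5 is a methylene end with the minus charge. The other molecule is `CO[C:4]#[C:2]C`: C4 carries the methoxy group, C2 carries a methyl group, and a triple bond joins them.

Each end of the three-atom unit has to reach one carbon of the triple bond, and there are two ways to pair them. Either way the product is a five-membered ring holding one nitrogen. The methoxy-bearing carbon at substituted carbon path pairs C4 with C9, the end that carries the methyl group: `C[C:9]#[N+:8][CH2-:5].CO[C:4]#[C:2]C>>CO[C:4]1=[C:2](C)[CH2:5][N:8]=[C:9]1C`. In this drawing C9-C4 forms and C5-C2 forms, and the product is `CO[C:4]1=[C:2](C)[CH2:5][N:8]=[C:9]1C`. The methoxy-bearing carbon at unsubstituted carbon path pairs C4 with C5, the methylene end: `C[C:9]#[N+:8][CH2-:5].CO[C:4]#[C:2]C>>CO[C:4]1=[C:2](C)[C:9](C)=[N:8][CH2:5]1`. Here C9-C2 forms and C5-C4 forms, and the product is `CO[C:4]1=[C:2](C)[C:9](C)=[N:8][CH2:5]1`. On both paths two new bonds form, and C4-C2 and C9-N8 each go from a triple bond in the drawing to a ring double bond. For anyone making one of these rings, the practical matter is plain: which end of the three-atom unit ends up beside the methoxy carbon?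

Three questions are open. How far apart do the two new bonds stand at each transition state? How high is each barrier? Does either path stand clear of the other?

Before any talk of how far a bond has come, one definition: by bond order is meant the Wiberg bond order in the IAO basis, at B3LYP-D3(BJ)/def2-SVP. Start with the pairing of C4 and C9, and read the two contacts in the optimised structure. C9-C4 at the transition state of the methoxy-bearing carbon at substituted carbon path, 2.30 Å, is shorter than C5-C2, 2.81 Å. Now the pairing of C4 and C5, with its own two contacts to read. C9-C2 at the transition state of the methoxy-bearing carbon at unsubstituted carbon path, 2.60 Å, is longer than C5-C4, 2.39 Å.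

Next come the heights. Unless the sentence names something else, read every energy as electronic energy at ωB97M-V/def2-TZVP on geometries from B3LYP-D3(BJ)/def2-SVP in the gas phase and every barrier as measured from the separated molecules. Side by side, the barrier in electronic energy above the separated molecules at ωB97M-V/def2-TZVP//B3LYP-D3(BJ)/def2-SVP in the gas phase on the methoxy-bearing carbon at unsubstituted carbon path, 9.9 kcal/mol, and that on the methoxy-bearing carbon at substituted carbon path, 9.4 kcal/mol, are about the same. For the gap, the barrier in electronic energy above the separated molecules at ωB97M-V/def2-TZVP//B3LYP-D3(BJ)/def2-SVP in the gas phase of the methoxy-bearing carbon at substituted carbon path and that of the methoxy-bearing carbon at unsubstituted carbon path lie 0.5 kcal/mol apart, which counts as about the same. On the choice between the two rings, the methoxy-bearing carbon at substituted carbon path and the methoxy-bearing carbon at unsubstituted carbon path lie too close to name a winner.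

What, then, sets the two transition states apart? Where do they stand along their paths? The transition state is early in both paths. And the progress of the forming bonds? The two paths are about the same in the mean share of their change in bond order that the two forming bonds have made and the synchronicity, all at the transition state. What differs is the connectivity: the ring carbon with the methoxy group is bonded to C9 in one product and to C5 in the other, with C2 on the remaining end. How do those two rings compare in energy? The reaction energy in electronic energy between the separate, relaxed molecules of the two sides at ωB97M-V/def2-TZVP//B3LYP-D3(BJ)/def2-SVP in the gas phase on the methoxy-bearing carbon at substituted carbon path, -103.3 kcal/mol, is higher than that on the methoxy-bearing carbon at unsubstituted carbon path, -105.2 kcal/mol. Another pair of barriers remains. The barrier in electronic energy above the separated molecules at B3LYP-D3(BJ)/def2-SVP in the gas phase on the methoxy-bearing carbon at substituted carbon path, 6.7 kcal/mol, is lower than that on the methoxy-bearing carbon at unsubstituted carbon path, 7.9 kcal/mol.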